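Frontier orbital energies open the analysis of the step `C=C/[CH:3]=[N+:8](\C)[CH2-:6].C/[CH:4]=[CH:9]\OC(F)(F)F>>C=C[C@@H:3]1[N:8](C)[CH2:6][C@@H:9](OC(F)(F)F)[C@H:4]1C`. As drawn, from left to right, this step is a 1,3-dipolar cycloaddition of an azomethine ylide to an alkene. Partner A is `C=C/[CH:3]=[N+:8](/[CH2-:6])C`, which bears C3, C6 and N8, and partner B is `C/[CH:4]=[CH:9]\OC(F)(F)F`, which bears C4 and C9. The orbitals of partner A come out as the HOMO of partner A at -4.2 eV at B3LYP-D3(BJ)/def2-SVP and the LUMO of partner A at -0.9 eV at B3LYP-D3(BJ)/def2-SVP. Those of partner B are the HOMO of partner B at -7.0 eV at B3LYP-D3(BJ)/def2-SVP and the LUMO of partner B at 0.2 eV at B3LYP-D3(BJ)/def2-SVP. Which pairing of a filled with an empty orbital lies closer? Setting the two sets side by side, the gap from the HOMO of partner A to the LUMO of partner B at B3LYP-D3(BJ)/def2-SVP, 4.3 eV, is smaller than the gap from the HOMO of partner B to the LUMO of partner A at B3LYP-D3(BJ)/def2-SVP, 6.1 eV.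

The structures show what has to change. In partner A, N8 carries a methyl group and is joined to C3 by a double bond and to C6, a methylene end with the formal negative charge; C3 carries a vinyl group. In partner B, a double bond joins C4, which carries a methyl group, to C9, which carries a trifluoromethoxy group. Two bonds form, C3-C4 and C6-C9, and they close a five-membered ring through N8. C3-N8 drops to a single bond, and C4-C9 drops to a single bond. How long are the new bonds at the transition state, how far has each come, and does charge pass from one partner to the other?

The optimised transition state, in which the reacting atoms form a ring of five atoms in an exo shape, has C3-C4 at 2.51 Å and C6-C9 at 2.34 Å at the transition state. The same bonds reach C3-C4 at 1.56 Å at the product end of the path and C6-C9 at 1.55 Å. For the electronic picture, the bond orders are of Wiberg's kind, in the IAO basis and the charges are IAO charges, at B3LYP-D3(BJ)/def2-SVP. The transition state carries C3-C4 with a bond order of 0.22 at the transition state and C6-C9 with a bond order of 0.28. C3-C4 has covered 21% of the way to its product bond order, and C6-C9 has covered 27% of the way to its product bond order. Overall, the two forming bonds have made 24% of their change in bond order on average, and the calculation assigns a synchronicity of 0.87 at the transition state. Within the framework of the partners, the same point has C3-N8 with a bond order of 1.27 at the transition state, C4-C9 with a bond order of 1.60 and N8-C6 with a bond order of 1.32. Which way has charge moved by then? In the calculation, partner A has given up 0.14 e of charge at the transition state, and partner B has taken up 0.14 e of charge at the transition state. Where on the path does this point lie? This is an early transition state, and along the path the bonds change in one stage.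

How high is the climb to it? For the energies, here the level is ωB97M-V/def2-TZVP//B3LYP-D3(BJ)/def2-SVP in the gas phase, energies are told in electronic energy and a barrier is measured from the complex of the two partners, save where something else is named. The step has a barrier of 5.7 kcal/mol at ωB97M-V/def2-TZVP//B3LYP-D3(BJ)/def2-SVP in the gas phase, in electronic energy, above the complex of the two partners. Where does it end? The path closes with a reaction energy of -59.8 kcal/mol at ωB97M-V/def2-TZVP//B3LYP-D3(BJ)/def2-SVP in the gas phase, in electronic energy, between the minima at the two ends of the path.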